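`N#Cc1cccc([N:8]=[N+:1]=[N-:3])c1.O=C1OC[CH:5]=[CH:2]1`

Which groups sit next to the reacting atoms? One partner holds an azide chain of N8, N1 and N3. N8 carries a benzene ring with a cyano group on it, and N3 stands at the free end of the chain. The other partner is a five-membered ring that holds an ester group. Its double bond joins C2 and C5, with C2 bonded to the carbonyl carbon and C5 bonded to the ring methylene. The reaction as drawn is `N#Cc1cccc([N:8]=[N+:1]=[N-:3])c1.O=C1OC[CH:5]=[CH:2]1>>N#Cc1cccc([N:8]2[N:1]=[N:3][C@H:2]3C(=O)OC[C@@H:5]23)c1`.

As drawn, from left to right, this step is a 1,3-dipolar cycloaddition of an azide to an alkene.

What changes in the drawing? Two bonds form, N8-C5 and N3-C2, and a new ring of five atoms closes. C5-C2 drops to a single bond. N8-N1 drops to a single bond as well.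

How high should the climb be, and how much energy should come back? The forecaster judged that the carbonyl next to the double bond would make the alkene a decent partner. The forecaster reasoned that the azide's occupied orbital would meet the alkene's empty orbital. It thought that the cyano group would weaken that interaction a little and raise the barrier somewhat. The forecaster expected the new sigma bonds to outweigh the lost pi bonds, so that energy would be released. It reasoned that the lost conjugation of the alkene with the carbonyl and the new fused bicycle would take back some of that gain.

What height comes out of the calculation? For the numbers from here on, the level is ωB97M-V/def2-TZVP//B3LYP-D3(BJ)/def2-SVP in the gas phase, the energies are given in electronic energy and a barrier is counted from the separated molecules, unless something else is named. The calculation gives the step a barrier that comes to 19.5 kcal/mol above the separated molecules, in electronic energy at ωB97M-V/def2-TZVP//B3LYP-D3(BJ)/def2-SVP in the gas phase. The blind forecast of 20.0 kcal/mol for the barrier in electronic energy above the separated molecules at ωB97M-V/def2-TZVP//B3LYP-D3(BJ)/def2-SVP in the gas phase came out 0.5 kcal/mol too high, which counts as a hit.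

Where else can the count begin? The two partners also form a complex, and that minimum is a starting point of its own. The same saddle point then has a barrier that comes to 26.2 kcal/mol above the complex of the two partners, in electronic energy at ωB97M-V/def2-TZVP//B3LYP-D3(BJ)/def2-SVP in the gas phase. Counted from the complex of the two partners the barrier in electronic energy at B3LYP-D3(BJ)/def2-SVP in the gas phase is 8.6 kcal/mol higher than counted from the separated molecules. The depth of the complex is no sharp number here: in a double-zeta basis close partners borrow each other's basis functions, and that lowers both the complex and the transition state by a few kcal/mol against the separated molecules.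

What happens when the structures stay fixed and the method changes? One set of structures, the saddle point and the minima on both sides as optimised at B3LYP-D3(BJ)/def2-SVP, gives a barrier in electronic energy above the separated molecules in the gas phase of 13.9 kcal/mol at B3LYP-D3(BJ)/def2-SVP, 17.8 kcal/mol at B3LYP-D3(BJ)/def2-TZVP, 18.6 kcal/mol at M06-2X/6-311+G(d,p), 18.6 kcal/mol at ωB97X-D/6-311+G(d,p) and 19.5 kcal/mol at ωB97M-V/def2-TZVP. Set against the level of the geometry, from B3LYP-D3(BJ)/def2-SVP to B3LYP-D3(BJ)/def2-TZVP//B3LYP-D3(BJ)/def2-SVP the barrier, counted from the separated molecules, rises by 3.9 kcal/mol; both barriers are in electronic energy in the gas phase. In the next comparison, from B3LYP-D3(BJ)/def2-SVP to M06-2X/6-311+G(d,p)//B3LYP-D3(BJ)/def2-SVP the barrier, counted from the separated molecules, rises by 4.7 kcal/mol; both barriers are in electronic energy in the gas phase. In the third, from B3LYP-D3(BJ)/def2-SVP to ωB97X-D/6-311+G(d,p)//B3LYP-D3(BJ)/def2-SVP the barrier, counted from the separated molecules, rises by 4.7 kcal/mol; both barriers are in electronic energy in the gas phase.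

What does a surrounding liquid do to the count? At B3LYP-D3(BJ)/def2-SVP, in electronic energy, a conductor-like polarizable continuum model of acetonitrile in place of the gas phase moves the barrier, counted from the separated molecules, by 0.3 kcal/mol: the two values count as about the same. With a second model of the same liquid, at B3LYP-D3(BJ)/def2-SVP, in electronic energy, the SMD (solvation model based on density) continuum model of acetonitrile in place of the gas phase moves the barrier, counted from the separated molecules, by 0.7 kcal/mol: the two values count as about the same. For a second liquid, at B3LYP-D3(BJ)/def2-SVP, in electronic energy, a conductor-like polarizable continuum model of toluene in place of the gas phase moves the barrier, counted from the separated molecules, by 0.2 kcal/mol: the two values count as about the same. With its second model, at B3LYP-D3(BJ)/def2-SVP, in electronic energy, the SMD (solvation model based on density) continuum model of toluene in place of the gas phase moves the barrier, counted from the separated molecules, by 0.3 kcal/mol: the two values count as about the same.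

Where does the step lead? The path ends with a -18.1 kcal/mol reaction energy between the minima at the two ends of the path, in electronic energy at ωB97M-V/def2-TZVP//B3LYP-D3(BJ)/def2-SVP in the gas phase. The level of the geometry gives a -14.0 kcal/mol reaction energy between the minima at the two ends of the path, in electronic energy at B3LYP-D3(BJ)/def2-SVP in the gas phase. The separate molecules show a -24.8 kcal/mol reaction energy between the separate, relaxed molecules of the two sides, in electronic energy at ωB97M-V/def2-TZVP//B3LYP-D3(BJ)/def2-SVP in the gas phase. The blind forecast of -21.0 kcal/mol for the reaction energy in electronic energy between the separate, relaxed molecules of the two sides at ωB97M-V/def2-TZVP//B3LYP-D3(BJ)/def2-SVP in the gas phase came out 3.8 kcal/mol too high.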